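Here is the step on the board: `c1(ccc(cc1)C(=O)/C=C/c1nc(O)nc(OC[CH:4]=[CH2:2])[c:8]1)C>>O1c2[c:8](c(nc(O)n2)/C=C/C(=O)c2ccc(cc2)C)[C@@H:4](C1)[CH2:2]`. Look at what surrounds the reacting atoms. C8 belongs to the six-membered ring with two nitrogens, and it carries the unpaired electron. On one side of it stands the ring carbon bearing the oxygen of the allyl ether; on the other stands the ring carbon bearing the unsaturated ketone chain. And C4? It is the inner carbon of the allyl double bond, bonded to the methylene on that oxygen, while C2 is the terminal methylene. Read left to right, the step is a five-membered ring closure by an aryl radical onto an allyl group. Which bonds have to change? C4-C8 forms, and C2-C4 falls to a single bond, so the unpaired electron sits on C2 in the product. No bond breaks as drawn.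

Now you have two questions about the transition state. How far apart are C4 and C8 there, and how long is C2-C4? The calculation places C4-C8 at 2.31 Å in the transition state, next to C2-C4 at 1.34 Å in the transition state. Compare C2-C4 at 1.32 Å in the path's first minimum. On the other side of the step you find C2-C4 at 1.48 Å at the path's end, with C4-C8 measuring 1.51 Å at the product end of the path.

How large is the barrier, then? For the energies, counting starts at the starting minimum, with gas-phase electronic energy. A neural network potential named OrbMol v2 yielded both geometries and energies. This ring closure comes out with a 2.2 kcal/mol barrier. And where does the step finish? The answer is a reaction energy of -35.4 kcal/mol, between the path's two minima. A single starting conformer lies behind the barrier. The potential was fitted to ωB97M-V/def2-TZVPD.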